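Here is what the forecaster could see: the structures, the bonds that change, the level and the medium. What it could not see was any number of the calculation. Put yourself in its place and read the step: `C[N+:9](=[CH2:2])[N-:8]C(=O)C(F)(F)F.c1cncc([C:7]#[CH:6])c1>>C[N:9]1[CH2:2][CH:6]=[C:7](c2cccnc2)[N:8]1C(=O)C(F)(F)F`. The step drawn here, read from left to right, is a 1,3-dipolar cycloaddition of an azomethine imine to an alkyne. Partner A is `[CH2:2]=[N+:9](C)[N-:8]C(=O)C(F)(F)F`, which bears C2, N8 and N9, and partner B is `[CH:6]#[C:7]c1cccnc1`, which bears C6 and C7.

What can you read off the drawing? C2 is a methylene end, joined by a double bond to N9. N9 bears a methyl group and a positive charge. N8 bears the negative charge and the trifluoroacetyl group. C6 is the terminal carbon of the triple bond, and C7 carries the pyridine ring. C2-C6 and N8-C7 form, C2-N9 drops to a single bond, and C6-C7 drops from a triple to a double bond. The product holds a five-membered ring.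

So what did the forecaster make of this? The forecaster reasoned that the trifluoroacetyl group would pull electron density off N8 and reduce its nucleophilicity. The forecaster reasoned that the pyridine ring would polarise the triple bond and give C6 the larger coefficient for bonding to C2. It expected C2 and C6 to approach each other closely at the transition state. It expected the bond from N8 to C7 to stay longer, kept back by the ring on C7 and by the weaker nucleophile. The forecaster guessed a length for each bond on that reasoning. The forecaster thought that the acyl group would activate the partner bearing it, and that forming two bonds to a linear alkyne would cost some distortion. It then guessed a barrier counted from the complex of the two partners. With both distances still beyond their final values and the alkyne already bending, the transition state was expected to sit centrally between reactant and product.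

Now the calculation. Take C2-C6. The optimised structure has C2-C6 at 2.00 Å at the transition state. The forecast of 2.20 Å for C2-C6 turned out 0.20 Å too long. And the other forming bond? The computed saddle point has N8-C7 at 2.89 Å. The forecast of 2.55 Å for N8-C7 turned out 0.34 Å too short. For scale, the product has C2-C6 at 1.51 Å at the product end of the path and N8-C7 at 1.43 Å.

Turn from lengths to electrons. The bond orders are of Wiberg's kind, in the IAO basis and the charges are IAO charges, at B3LYP-D3(BJ)/def2-SVP. With that settled, how far have the two bonds come? C2-C6 has covered 43% of the way to its product bond order at the transition state, and N8-C7 has covered 9% of the way to its product bond order. On average the two forming bonds stand at 26% of their change in bond order. The blind forecast that the transition state would be central does not hold: the transition state is early. The path has a single stage. The saddle point has a single imaginary frequency of 438i cm-1. Of the stretching of the two forming bonds in the imaginary mode, C2-C6 makes up 96%.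

What about the energies? The level is ωB97M-V/def2-TZVP//B3LYP-D3(BJ)/def2-SVP in the gas phase, the energies are given in electronic energy and a barrier is counted from the complex of the two partners, unless something else is named. What does it cost to bend each partner into this geometry? The electronic distortion energy of partner A at B3LYP-D3(BJ)/def2-SVP in the gas phase, 10.9 kcal/mol, is larger than that of partner B, 8.6 kcal/mol. Against that stands an electronic interaction energy of -17.2 kcal/mol between the two distorted partners at the transition state at B3LYP-D3(BJ)/def2-SVP in the gas phase. The frontier orbitals come next: the gap from the HOMO of partner B to the LUMO of partner A at B3LYP-D3(BJ)/def2-SVP, 4.6 eV, is smaller than the gap from the HOMO of partner A to the LUMO of partner B at B3LYP-D3(BJ)/def2-SVP, 5.5 eV. The whole step comes with a reaction energy of -44.1 kcal/mol in electronic energy between the minima at the two ends of the path at ωB97M-V/def2-TZVP//B3LYP-D3(BJ)/def2-SVP in the gas phase.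

How high is the climb? One figure is a barrier that comes to 2.2 kcal/mol in electronic energy above the separated molecules at B3LYP-D3(BJ)/def2-SVP in the gas phase. Then comes a barrier that comes to 19.6 kcal/mol in electronic energy above the complex of the two partners at ωB97M-V/def2-TZVP//B3LYP-D3(BJ)/def2-SVP in the gas phase. The blind forecast of 18.0 kcal/mol for the barrier in electronic energy above the complex of the two partners at ωB97M-V/def2-TZVP//B3LYP-D3(BJ)/def2-SVP in the gas phase turned out 1.6 kcal/mol too low, which counts as a hit.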